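The reactant `NC1C[CH:5](O)[CH:7]1[OH:9]` is a ring of four carbon atoms. Two neighbouring ring carbons, C5 and C7, each bear a hydroxyl group; the hydroxyl group on C7 is O9 with its hydrogen H9. The other ring neighbour of C7 carries the amino group, and a methylene group links that carbon to C5. In the product `NC(C=O)CCO` the ring is open. The labelled reaction `NC1C[CH:5](O)[CH:7]1[OH:9]>>NC(C[CH2:5]O)[CH:7]=[O:9]` shows what must happen. The ring bond C5-C7 breaks. The bond O9-H9 breaks as well. A new bond C5-H9 forms, and C7-O9 rises to a double bond, so that C7 ends as an aldehyde carbon while C5 ends as a methylene group that keeps its own hydroxyl group. The reacting atoms H9, O9, C7 and C5 form a ring of four atoms at the transition state.

From the structures alone, the forecaster reasoned that a hydrogen passed across so small a ring should meet distorted angles and weak overlap, so that the barrier should be high. It reasoned further that the opening of the small carbon ring and the new carbonyl group would pay back a part of that cost. On the sequence, the forecaster argued that the ring bond would be the weakest element and would stretch ahead of the oxygen-hydrogen bond. The hydrogen was expected to stay on oxygen until C5 could accept it. The forecaster therefore pictured one transition state with two recognisable stages along the path. With ring opening expected to be advanced and hydrogen transfer only partial, the forecaster judged that the saddle point would be central.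

Following the path needs two conventions. For the energies, unless something else is named, an energy here is an electronic energy at B3LYP-D3(BJ)/def2-SVP in the gas phase, and a barrier is counted from the minimum at the reactant end of the path. For the bonds, the bond orders are of Wiberg's kind, in the IAO basis.

The place to look on the way up is the hydrogen H9 between O9 and C5, and beside it the ring bond: 28% into the stretch of the path in which the bonds change, the electronic energy at B3LYP-D3(BJ)/def2-SVP in the gas phase stands at 71.2 kcal/mol above the minimum at the reactant end of the path; C5-H9 is 1.70 Å long (bond order 0.10), O9-H9 is 1.20 Å long (0.45), C5-C7 is 1.93 Å long (0.58). The top of the path comes next, and the transition state comes at 35% of the stretch of the path in which the bonds change. At that top the calculation finds a barrier of 75.4 kcal/mol in electronic energy above the minimum at the reactant end of the path at B3LYP-D3(BJ)/def2-SVP in the gas phase. A single-point energy on the same geometries yields a barrier of 78.5 kcal/mol in electronic energy above the minimum at the reactant end of the path at ωB97M-V/def2-TZVP//B3LYP-D3(BJ)/def2-SVP in the gas phase. As to the height of the climb, the blind forecast of 52.0 kcal/mol for the barrier in electronic energy above the minimum at the reactant end of the path at B3LYP-D3(BJ)/def2-SVP in the gas phase came out 23.4 kcal/mol too low.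

How are the three bonds placed relative to each other at the saddle point? Here at the transition state, O9-H9 is further along than C5-H9, and at the transition state, C5-C7 is further along than C5-H9. Concerning the location of the saddle point, the blind forecast that the transition state would be central holds: judged by how far the bond changes have come, the transition state is central.

Beyond the top the question is where H9 now stands and what remains of its bond to oxygen: 49% into the stretch of the path in which the bonds change, the electronic energy at B3LYP-D3(BJ)/def2-SVP in the gas phase stands at 63.2 kcal/mol above the minimum at the reactant end of the path; C5-H9 is 1.29 Å long (bond order 0.45), O9-H9 is 1.56 Å long (0.04), C5-C7 is 1.97 Å long (0.22). The midpoints of the two breaking bonds can be set side by side: O9-H9 is half changed at 29% of the stretch of the path in which the bonds change, and C5-C7 is half changed at 34% of that stretch. For the bond that forms, C5-H9 is half changed at 51% of that stretch. Turning to the sequence of the two cleavages: the blind forecast that C5-C7 would change before O9-H9 along the path stays open: the calculation does not settle it. The forecast that the path would run in two stages does not hold: the path has a single stage.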